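`C[N-:5][N+:2]#[C:6]C(F)(F)F.CN(C)C(=O)[C:4]#[CH:8]`

Look with me at the ring of five reacting atoms that the transition state draws: N5, N2 and C6 from one molecule, C4 and C8 from the other. You can find all five in the labelled reaction, `C[N-:5][N+:2]#[C:6]C(F)(F)F.CN(C)C(=O)[C:4]#[CH:8]>>CN(C)C(=O)[c:4]1[c:6](C(F)(F)F)[n:2][n:5](C)[cH:8]1`.

Where do these atoms sit at the start? In `C[N-:5][N+:2]#[C:6]C(F)(F)F` the three atoms stand in a row. N5 carries a methyl group and a formal negative charge, N2 in the middle carries a formal positive charge, and C6 at the other end holds the trifluoromethyl group. In `CN(C)C(=O)[C:4]#[CH:8]` you see an alkyne: C4 bears the dimethylamide group, and C8 is the end with a hydrogen.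

Which bonds must be made? Two of them. C6-C4 forms, and N5-C8 forms. With these the chain of three atoms and the two alkyne carbons are joined at both ends, so a ring closes. The product is `CN(C)C(=O)c1cn(C)nc1C(F)(F)F`, a ring of five members as drawn, with the amide group and the trifluoromethyl group on neighbouring carbons and the methyl group still on its nitrogen.

Now to the point of today's case. The saddle point and the minima on both sides were optimised once, at B3LYP-D3(BJ)/def2-SVP in the gas phase. Every other level you will meet today is a single point on those geometries. So here are your questions. How high is the barrier at the level of the geometries? What does each of the four other levels do to that number? And how does the energy of reaction come out at each of them?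

Before any energy you need the convention: what follows is electronic energy at B3LYP-D3(BJ)/def2-SVP in the gas phase wherever nothing else is named, with each barrier counted from the separated molecules.

We take the shifts in order, beginning with the same functional in the other basis set: set against B3LYP-D3(BJ)/def2-SVP, B3LYP-D3(BJ)/def2-TZVP//B3LYP-D3(BJ)/def2-SVP raises the barrier, counted from the separated molecules, by 4.3 kcal/mol, both in electronic energy in the gas phase. Next in line, set against B3LYP-D3(BJ)/def2-SVP, ωB97X-D/def2-SVP//B3LYP-D3(BJ)/def2-SVP raises the barrier, counted from the separated molecules, by 2.9 kcal/mol, both in electronic energy in the gas phase. Then, for that functional's other basis set, set against B3LYP-D3(BJ)/def2-SVP, ωB97X-D/def2-TZVP//B3LYP-D3(BJ)/def2-SVP raises the barrier, counted from the separated molecules, by 6.9 kcal/mol, both in electronic energy in the gas phase. And for the remaining level, set against B3LYP-D3(BJ)/def2-SVP, ωB97M-V/def2-TZVP//B3LYP-D3(BJ)/def2-SVP raises the barrier, counted from the separated molecules, by 4.8 kcal/mol, both in electronic energy in the gas phase.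

What are the barriers themselves? At the starting level the calculation finds a barrier in electronic energy above the separated molecules at B3LYP-D3(BJ)/def2-SVP in the gas phase that comes to 0.0 kcal/mol. The second level in our order has a barrier in electronic energy above the separated molecules at B3LYP-D3(BJ)/def2-TZVP//B3LYP-D3(BJ)/def2-SVP in the gas phase that comes to 4.3 kcal/mol. Then you meet a barrier in electronic energy above the separated molecules at ωB97X-D/def2-SVP//B3LYP-D3(BJ)/def2-SVP in the gas phase that comes to 3.0 kcal/mol. After it comes a barrier in electronic energy above the separated molecules at ωB97X-D/def2-TZVP//B3LYP-D3(BJ)/def2-SVP in the gas phase that comes to 7.0 kcal/mol. The row closes with a barrier in electronic energy above the separated molecules at ωB97M-V/def2-TZVP//B3LYP-D3(BJ)/def2-SVP in the gas phase that comes to 4.8 kcal/mol.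

And the reaction energies, in the same order? The computed starting value is a reaction energy in electronic energy between the separate, relaxed molecules of the two sides at B3LYP-D3(BJ)/def2-SVP in the gas phase that comes to -118.2 kcal/mol. Beside it stands a reaction energy in electronic energy between the separate, relaxed molecules of the two sides at B3LYP-D3(BJ)/def2-TZVP//B3LYP-D3(BJ)/def2-SVP in the gas phase that comes to -108.0 kcal/mol. Third is a reaction energy in electronic energy between the separate, relaxed molecules of the two sides at ωB97X-D/def2-SVP//B3LYP-D3(BJ)/def2-SVP in the gas phase that comes to -128.1 kcal/mol. Fourth is a reaction energy in electronic energy between the separate, relaxed molecules of the two sides at ωB97X-D/def2-TZVP//B3LYP-D3(BJ)/def2-SVP in the gas phase that comes to -117.9 kcal/mol. Write down as the fifth entry a reaction energy in electronic energy between the separate, relaxed molecules of the two sides at ωB97M-V/def2-TZVP//B3LYP-D3(BJ)/def2-SVP in the gas phase that comes to -119.7 kcal/mol.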